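How far along its path does the saddle point of the step `[F:4][C:2][F:9].CC(C)(c1ccc([N+](=O)[O-])cc1)[C:3]#[CH:7]>>CC(C)(c1ccc([N+](=O)[O-])cc1)[C:3]1=[CH:7][C@@:2]1([F:4])[F:9]` lie, and where does that place this step among the other steps of its class?

The bonds to be made are C2-C7 and C2-C3, and C7-C3 drops to a double bond. As drawn, from left to right, this step is an addition of a singlet carbene to an alkyne (a cyclopropene forms).

No bond has to break outright in this step: nothing leaves, and every atom of the two reactants is found in the one product. F4 and F9 sit on C2 on both sides of the arrow, each joined to it by a single bond as drawn.

One reactant, `[F:4][C:2][F:9]`, is difluorocarbene: a single carbon, C2, with two fluorines as its only substituents and with no formal charge. The other reactant, `[CH:7]#[C:3]C(C)(C)c1ccc([N+](=O)[O-])cc1`, is a terminal alkyne. Its triple bond joins C3 and C7. C7 is the terminal carbon and bears one hydrogen. C3 is the internal alkyne carbon and bears a quaternary carbon. That quaternary carbon has no hydrogen; besides C3, it carries two methyl groups and a benzene ring. The ring has a nitro group at the position opposite that attachment, which places the nitro group beyond the quaternary carbon and the ring as seen from C3.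

The product, `CC(C)([C:3]1=[CH:7][C:2]1([F:4])[F:9])c1ccc([N+](=O)[O-])cc1`, contains a three-membered ring. Its ring atoms are C2, C3 and C7, with C2 the saturated corner carrying both fluorines, and with C3 and C7 joined by the double bond. The one carbon of the carbene now bridges the two ends of the former triple bond. The new bonds end at different carbons: C2-C7 at the carbon bearing hydrogen, C2-C3 at the carbon bearing the quaternary carbon. C7 keeps its hydrogen, and C3 keeps the quaternary carbon, whose methyl groups and nitro-bearing ring appear unchanged in the product.

At the saddle point, how far have C2-C7 and C2-C3 come, and how does that compare across the class?

Energies are electronic, at B3LYP-D3(BJ)/def2-SVP in the gas phase, counted from the complex of the two partners; how far a bond has come means the share made of its change in Wiberg bond order between the path's two ends. The barrier comes to 8.8 kcal/mol, the reaction energy to -53.4 kcal/mol. At the saddle point C2-C7 measures 2.53 Å (bond order 0.35) and C2-C3 measures 1.95 Å (bond order 0.41). 37%: so far, on the mean, the two forming bonds have come at the saddle point; over 83 steps of the class, computed alike, the median is 25%, and the middle eight tenths run from 19% to 36%: this step lies at the upper edge of that span, within a point of its end. Of these steps the half with a reaction energy of -66.5 kcal/mol or under has its saddle points at a median of 25%, the other half at 28%: in this class the bonds have come less far at the saddle points of the more downhill steps; this step is of the less downhill half. Three classes computed alike, in the order of their median reaction energies, each with that median and with the median of how far the bonds have come at its saddle points: this step's class, 83 steps: -66.5 kcal/mol, 25%; a 1,3-shift of a silyl group from carbon to oxygen, 56 steps: -7.7 kcal/mol, 54%; a retro-hetero-Diels-Alder loss of sulfur dioxide from a sultine to a diene, 63 steps: +7.4 kcal/mol, 56%. A next step of this step's class has 11 points to allow for around the class's median: eight of ten or more of its steps keep within that; less far the more downhill that next step is. With the geometries unchanged, a better level, ωB97M-V/def2-TZVP, gives this step a barrier of 14.7 kcal/mol and a reaction energy of -47.1 kcal/mol. At ωB97M-V/def2-TZVP the median reaction energy for this step's class would be about -62 kcal/mol in place of -66.5 kcal/mol.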